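The forecaster's first thought on seeing the structures was of what joining them would cost. Before any cost can be weighed, what exactly is joined has to be known, and the drawing says that: `CO[c:7]1[cH:3][cH:2]o[cH:4]1.Fc1cccc([CH:5]=[O:8])c1>>CO[C:7]1=[CH:3][C@@H:2]2O[C@H:4]1[C@@H:5](c1cccc(F)c1)[O:8]2`. As drawn, from left to right, this step is a hetero-Diels-Alder reaction of a diene with a heterodienophile. Partner A is `CO[c:7]1[cH:3][cH:2]o[cH:4]1`, which bears C2, C3, C4 and C7, and partner B is `[O:8]=[CH:5]c1cccc(F)c1`, which bears C5 and O8.

What can be read off the drawing with certainty? The five-membered ring of partner A carries its methoxy group on C7. C7 is joined to C4 on one side and to C3 on the other, and C2 and C4 flank the ring oxygen. Partner B brings a carbonyl group, C5 double-bonded to O8, on a benzene ring that also bears a fluorine. Two bonds form: C4-C5 and C2-O8. In the product the ring oxygen bridges C2 and C4, a second bridge through C5 and O8 links the same two carbons, C5-O8 has dropped to a single bond, and C7-C3 stands as a double bond with the methoxy group still on C7.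

What could somebody say from these drawings alone, with no number to hand? The forecaster reasoned that making a bond at the carbonyl oxygen while the intact ring of partner A was given up would be costly. It argued that joining two molecules into one would add a further price in free energy through lost freedom of motion. The methoxy group on C7 was thought to make C4 the most nucleophilic carbon of the diene. The forecaster pictured C5 as the electrophilic site of the carbonyl group. The forecaster inferred that C4-C5 should be well advanced at the transition state, while C2-O8 should lag far behind. The forecaster concluded that the one bond running ahead and the other trailing would average to a central transition state.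

Now the saddle point itself: how long is each new bond there? The bond at C5 needs a yardstick, and the end of the path supplies one. There stands C4-C5 at 1.58 Å at the product end of the path. Against that yardstick the calculation has C4-C5 at 1.85 Å at the transition state. The forecast of 2.05 Å for C4-C5 proved 0.20 Å too long.

The same question goes to the bond at O8. The path closes with C2-O8 at 1.45 Å at the product end of the path. The optimised saddle point places C2-O8 at 2.02 Å at the transition state. The forecast of 2.55 Å for C2-O8 proved 0.53 Å too long.

How far has each bond come on its way? That question needs a measure beyond lengths. In what follows, by bond order is meant the Wiberg bond order in the IAO basis, by charge the IAO charge, at B3LYP-D3(BJ)/def2-SVP. The computed structure shows a bond order of 0.60 for C4-C5 at the transition state and a bond order of 0.37 for C2-O8. Measured against the whole path, C4-C5 stands at 65% of its change in bond order, and C2-O8 stands at 40% of its change in bond order. The two forming bonds have made 53% of their change in bond order on average. The blind forecast that the transition state would be central holds: the transition state is central. How many stages does the path have? Along the path the bonds change in one stage.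

Which pair of frontier orbitals faces the narrower gap? The levels on offer include the HOMO of partner A at -5.8 eV at B3LYP-D3(BJ)/def2-SVP and the LUMO of partner B at -2.1 eV at B3LYP-D3(BJ)/def2-SVP. The gap from the HOMO of partner B to the LUMO of partner A at B3LYP-D3(BJ)/def2-SVP, 7.6 eV, is larger than the gap from the HOMO of partner A to the LUMO of partner B at B3LYP-D3(BJ)/def2-SVP, 3.6 eV.

Next comes the price of the saddle point, and any price needs a convention. The level is ωB97M-V/def2-TZVP//B3LYP-D3(BJ)/def2-SVP in the gas phase, the energies are given in free energy (harmonic, 1 M) and a barrier is counted from the separated molecules, unless something else is named. The transition state computed for this step is the exo one. What does each partner pay to take up its shape there? The electronic distortion energy of partner B at B3LYP-D3(BJ)/def2-SVP in the gas phase, 19.7 kcal/mol, is smaller than that of partner A, 29.3 kcal/mol. Set against both costs stands an electronic interaction energy of -29.6 kcal/mol between the two distorted partners at the transition state at B3LYP-D3(BJ)/def2-SVP in the gas phase. The 29.3 kcal/mol of electronic energy to distort partner A, the 19.7 kcal/mol of electronic energy to distort partner B and the electronic interaction energy of -29.6 kcal/mol between them add up to the barrier of 19.4 kcal/mol in electronic energy above the separated molecules at B3LYP-D3(BJ)/def2-SVP in the gas phase.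

Where do the two sides of the reaction lie relative to each other? The calculation arrives at a reaction energy of 12.5 kcal/mol at ωB97M-V/def2-TZVP//B3LYP-D3(BJ)/def2-SVP in the gas phase, in free energy (harmonic, 1 M), between the separate, relaxed molecules of the two sides.

One question remains: how high is the climb in free energy, and how much hangs on the choice of method? On the geometries optimised at B3LYP-D3(BJ)/def2-SVP, the saddle point's and those of the minima on both sides, the barrier in free energy (harmonic, 1 M) above the separated molecules in the gas phase comes to 32.1 kcal/mol at B3LYP-D3(BJ)/def2-SVP, 30.7 kcal/mol at B3LYP-D3(BJ)/6-31G(d), 29.8 kcal/mol at PBE0-D3(BJ)/def2-TZVP, 32.4 kcal/mol at ωB97X-D/def2-SVP and 32.3 kcal/mol at ωB97M-V/def2-TZVP. The blind forecast of 34.0 kcal/mol for the barrier in free energy (harmonic, 1 M) above the separated molecules at ωB97M-V/def2-TZVP//B3LYP-D3(BJ)/def2-SVP in the gas phase proved 1.7 kcal/mol too high, which counts as a hit.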